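The bonds to look for in `CC(C)(C)[C:2](=[CH2:4])[CH2:3][Se@@:5](C)=[O:7]>>CC(C)(C)[C:2]([CH2:4][O:7][Se:5]C)=[CH2:3]` are C4-O7, which has to be made, and C3-Se5, which has to be broken. The step drawn here, read from left to right, is a [2,3]-sigmatropic rearrangement of an allylic sulfoxide or selenoxide (the Mislow-Evans type). The reactant, `[CH2:4]=[C:2]([CH2:3][Se@@:5](C)=[O:7])C(C)(C)C`, is a selenoxide: the selenium atom Se5 carries a methyl group, the doubly bonded oxygen O7 and the methylene carbon C3, and it is drawn as a stereocentre. C3 is joined to C2, a carbon that bears a tert-butyl group and a double bond to the terminal methylene carbon C4. C3 and C4 carry two hydrogens each and no other substituent. Read along the skeleton, the reacting atoms run C4, C2, C3, Se5, O7, so the two ends of that chain, C4 and O7, are the atoms that have to meet. Neither molecule as drawn holds a ring. At the saddle point these reacting atoms form a ring of five atoms. In the same step, C2-C3 rises to a double bond, C4-C2 drops to a single bond and Se5-O7 drops to a single bond. One molecule goes in and one comes out, and the two are isomers. The product, `[CH2:3]=[C:2]([CH2:4][O:7][Se:5]C)C(C)(C)C`, has a new carbon-oxygen bond at C4 and a new double bond between C2 and C3, which is now the terminal methylene carbon. O7 now links C4 to Se5, and Se5 keeps its methyl group, with two single bonds and no stereocentre drawn. The tert-butyl group stays on C2. Counted from the reactant at its lowest located minimum: electronic energies, gas phase, geometries from B3LYP-D3(BJ)/def2-SVP throughout. The barrier of this step: 9.2 kcal/mol at B3LYP-D3(BJ)/def2-SVP; 16.5 kcal/mol at ωB97M-V/def2-TZVP; the move, +7.3 kcal/mol. That move has a median of +12.1 kcal/mol in its class (99 steps computed alike) and runs from +7.3 kcal/mol to +13.6 kcal/mol in eight of ten: this step lies at the lower edge of that span. In eight of ten or more of these steps the class's median, added to the barrier at B3LYP-D3(BJ)/def2-SVP, gave the barrier at ωB97M-V/def2-TZVP to within 4.8 kcal/mol: on a next step of the class computed alike allow for that much. For this step the sum is 21.3 kcal/mol and the barrier at ωB97M-V/def2-TZVP 16.5 kcal/mol: 4.8 kcal/mol apart, within the allowance; taken as it is, the barrier at B3LYP-D3(BJ)/def2-SVP misses that at ωB97M-V/def2-TZVP by 7.3 kcal/mol; this step is itself among the 99 steps counted.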